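What barrier does the step `C[N-:9][N+:5]#[C:6]C(F)(F)F.N#C[C:3]#[CH:8]>>C[n:9]1[n:5][c:6](C(F)(F)F)[cH:8][c:3]1C#N` face, and how far does that barrier differ from one setting of the calculation to another?

The ring of the reacting atoms at the transition state has five atoms: N9, N5 and C6 from `C[N-:9][N+:5]#[C:6]C(F)(F)F`, C8 and C3 from `[CH:8]#[C:3]C#N`. The three atoms of the chain stand in the order N9, N5, C6. N9 carries the methyl group and the formal negative charge, N5 carries the formal positive charge, and C6, tied to N5 by a triple bond, carries the trifluoromethyl group. The alkyne supplies the other two atoms. C8 is its open end and bears the one hydrogen, while C3, tied to C8 by a triple bond, bears the cyano group. The ends of the chain are N9 and C6, and each has to find a carbon of the alkyne. The product `C[n:9]1[n:5][c:6](C(F)(F)F)[cH:8][c:3]1C#N` shows the pairing: C6-C8 forms and N9-C3 forms. Two bonds form in this step and none breaks, and every atom of both reactants stays in the product.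

Atom by atom, the neighbours in the product are these. N9 has the methyl carbon, N5 and C3. N5 has N9 and C6 alone. C6 has the trifluoromethyl carbon, N5 and C8. C3 has the cyano carbon, C8 and N9, and C8 has C6, C3 and its hydrogen. C8 therefore stands between the two substituted ring carbons, and the cyano group stands on the carbon next to the nitrogen with the methyl group. C6-N5 and C8-C3 are drawn triple in the reactants and are ring bonds of the pyrazole in the product, which bears no formal charges.

No structure was relaxed in a solvent: each number there rests on single points at the gas-phase geometries and is set against the gas phase; energies are electronic, at B3LYP-D3(BJ)/def2-SVP, the barrier counted from the complex of the two partners; 0.5 kcal/mol or less counts as about the same. For the saddle point of this step the calculation arrives at a barrier of 5.1 kcal/mol in the gas phase. The conductor-like model lowers the barrier by 0.1 kcal/mol in acetonitrile and leaves it unchanged to the tenth of a kcal/mol in toluene: both count as about the same as in the gas phase. SMD leaves the barrier unchanged to the tenth of a kcal/mol in acetonitrile and raises it by 0.2 kcal/mol in toluene: both count as about the same as in the gas phase. Which of the two continuum models is used, the conductor-like one or SMD, moves the barrier by no more than 0.5 kcal/mol for either solvent.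

By charge is meant the IAO charge. The labelled atoms are N9, N5 and C6 of the chain and C8 and C3 of the alkyne, all five of them ring atoms as drawn in the product; at them C6-C8 and N9-C3 form, and N5-N9, C6-N5 and C8-C3 change their bond order. The labelled atoms bear 0.12 e less charge, whatever its sign, at the transition state than at the reactant end of the path. Of every 100 steps computed alike whose labelled atoms bear over 0.10 e less charge, signs aside, at the transition state, acetonitrile in the conductor-like model lowers the barrier in 31, leaves it about the same in 35 and raises it in 34: this step is one of the 35 with about the same barrier; in SMD acetonitrile leaves this step's barrier about the same.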